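Question: for the addition of `[H]/N=C(/C)N` to `CC=C(O)O` giving `[H]/N=C(\C)C(O)(O)[C@@H](C)N`, how high is the barrier, and how far have the changing bonds come at the saddle point?

The forecaster could see the drawn structures, the list of changing bonds, the level and the medium; it could see no number of the calculation. The labelled reaction is `C[CH:1]=[C:3](O)O.[H]/N=[C:5](/C)[NH2:8]>>[H]/N=[C:5](\C)[C:3](O)(O)[C@@H:1](C)[NH2:8]`. In the reactants C1 and C3 share a double bond, C3 carries two hydroxyl groups, and the amino nitrogen N8 is bonded to C5. In the product N8 is bonded to C1 and C5 is bonded to C3. So C5-C3 forms, N8-C1 forms, and C5-N8 breaks. The reacting atoms form a ring of four atoms at the transition state.

The forecaster reasoned that a four-membered exchange of this kind would have poor orbital overlap, and it expected a high barrier for that reason. It argued that the hydroxyl groups should push electron density onto C1, so that C1 would be the nucleophilic carbon and C3 the electrophilic one. The forecaster thought that the bonds to be made would pair like with like, electrophilic C5 with C3 and nucleophilic N8 with C1. It concluded that no stabilisation between the partners would be available, which should push the barrier up again. The forecaster assumed that C5-N8 would have partial double-bond character, and that giving this up would cost energy as well. It expected contacts between the hydroxyl groups and the imine nitrogen to take a little off. The forecaster judged that the reaction should release only a small amount of energy, and it inferred that the transition state would be central. For the geometry it expected C5-N8 to be clearly stretched, with the amino group turned toward C1. The forecaster pictured C5-C3 as partly made at an equal distance, because C3 could accept the density developing on C5.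

The RGD1 data set reports no path followed from this saddle point at a DFT level; it assigned the saddle point to this reaction with a trained classifier. The saddle point and the energies are the set's: electronic energies at B3LYP-D3/TZVP in the gas phase, each side as the set optimised it, each molecule on its own. Ours, at B3LYP-D3(BJ)/def2-SVP on the set's geometries, are the bond orders (Wiberg, IAO basis) and the IAO charges.

The geometry comes before the energies. The optimised saddle point has C5-C3 at 1.80 Å at the transition state. For this new carbon-carbon contact, the forecast of 1.95 Å for C5-C3 was 0.15 Å too long, which counts as a hit. The bond to be given up appears as C5-N8 at 1.53 Å. The forecast of 1.95 Å for C5-N8 was 0.42 Å too long. The third changing bond is found as N8-C1 at 2.06 Å.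

Next come the bond orders. On the shares of change: C5-C3 has made 64% of its change in bond order, and N8-C1 has made 38% of its change in bond order. For the breaking bond, C5-N8 has made 26% of its change in bond order. In the mean, the three forming and breaking bonds have made 43% of their change in bond order on average. As to where that places the saddle point, the blind forecast that the transition state would be central holds: the saddle point is central.

Now the energies. The calculation gives a reaction energy of -14.7 kcal/mol. The way back has a 74.0 kcal/mol reverse barrier above the product. The forward climb comes out as a barrier of 59.3 kcal/mol above the separate reactants. On that height, the blind forecast of 75.0 kcal/mol for the barrier was 15.7 kcal/mol too high.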